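`Cl[C:5](=[CH2:3])[CH:2]=[O:1].CCO[CH:7]=[CH2:9]>>CCO[C@H:7]1[O:1][CH:2]=[C:5](Cl)[CH2:3][CH2:9]1`

`Br[C:5](=[CH2:3])[CH:2]=[O:1].CCO[CH:7]=[CH2:9]>>CCO[C@@H:7]1[O:1][CH:2]=[C:5](Br)[CH2:3][CH2:9]1`

The two reactions shown share their class: either one, taken from left to right as drawn, is a hetero-Diels-Alder reaction of a heterodiene with an alkene.

One atom differs: the chloro member has chlorine on C5 where the bromo member has bromine. Left-hand side, both members: two separate molecules. One is a three-carbon aldehyde, with a methylene end C3 double-bonded to C5, and C5 joined to the aldehyde carbon C2, which carries O1 as its carbonyl oxygen. The other is ethyl vinyl ether, with C7 bearing the ethoxy group and double-bonded to the methylene end C9. Right-hand side: one molecule, a six-membered ring running O1, C2, C5, C3, C9, C7 and back to O1, with the ethoxy group on C7. New on the right: C3-C9 forms and O1-C7 forms, and these two bonds close the ring. C3-C5 drops to a single bond, C2-O1 drops to a single bond, C9-C7 drops to a single bond, and C5-C2 rises to a double bond. Now the changed group. On the left-hand side the halogen sits on C5, an atom whose bonds change, one bond away from C3, where a new bond forms. On the right-hand side it sits on C5 again, now a ring carbon at the double bond to C2, one bond from C3.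

A reaction energy is, for both members, the difference between the separate, relaxed molecules of the two sides, left-hand side subtracted from right-hand side; the four numbers rest on the structures optimised in the gas phase; which member has the lower, that is the more negative, reaction energy is said only for differences above 1.0 kcal/mol; the level B3LYP-D3(BJ)/def2-SVP and electronic energy are common to the four reaction energies.

Taken in the gas phase, the reaction energy is -36.4 kcal/mol in the chloro member's case and -36.2 kcal/mol in the bromo member's; the two differ by 0.2 kcal/mol: too close to call.

The reaction energies in a conductor-like polarizable continuum model of acetonitrile are -34.4 kcal/mol (the chloro member) and -32.4 kcal/mol (the bromo member): the chloro member is lower in reaction energy by 2.0 kcal/mol.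

On paper, the bromo member's reaction forwards and the chloro member's backwards add up to an exchange, whose energy is the bromo member's reaction energy less the chloro member's.

As the medium changes, the chloro member's reaction energy shifts by +2.0 kcal/mol, the bromo member's by +3.8 kcal/mol; the difference reads +0.2 kcal/mol in the gas phase and +2.0 kcal/mol in the conductor-like model of acetonitrile and so changes by 1.8 kcal/mol.

For 112 counted pairs from 141 reactions of the class, 0.6 kcal/mol is the median size of a difference's change, 2.4 kcal/mol that of a reaction energy's shift; in eight pairs out of ten the change is 1.3 kcal/mol or less; 76 pairs can be ranked in the gas phase, and in the conductor-like model of acetonitrile the ranking is unchanged in 73, reversed in none and lost, as too close, in 3; this pair is one of the pairs counted for the class.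

Given a further pair from this class, the difference in the conductor-like model of acetonitrile can be put equal to the one in the gas phase, a rule that is off by 1.3 kcal/mol or less eight times out of ten; in 73 of the 76 ranked pairs the lower member stays the same; single reaction energies are shifted at least twice as much, 2.4 kcal/mol against 0.6 kcal/mol in the median; what is measured is the change of medium, not the error of the continuum model.

In this pair the difference changes by 1.8 kcal/mol, outside the rule's 1.3 kcal/mol; in the gas phase no lower member can be named, while in the conductor-like model of acetonitrile the chloro member lies lower.

How often such an estimate holds was counted on some computed cases of the class; for further cases it may hold less often.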